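Which bonds, named by their labelled atoms, have to be made and broken in `C[Si](C)(C)[N:6]=[N+:7]=[N-:1].C1CC1[CH:8]=[CH2:5]>>C[Si](C)(C)[N:6]1[N:7]=[N:1][CH2:5][C@H:8]1C1CC1`?

As drawn, from left to right, this step is a 1,3-dipolar cycloaddition of an azide to an alkene.

N6-C8 forms and N1-C5 forms: these are the two new bonds. No bond is lost outright, and each pair of atoms joined on the left stays joined on the right. N6-N7 drops to a single bond. C8-C5 drops to a single bond. N7-N1 is drawn as a double bond on both sides of the arrow.

Which molecule brings which atoms? The azide `C[Si](C)(C)[N:6]=[N+:7]=[N-:1]` brings N6, N7 and N1 as an unbranched chain of three nitrogens. As drawn, N7 carries a formal plus charge, N1 carries a formal minus charge, and N6 carries none. The alkene `[CH2:5]=[CH:8]C1CC1` brings C8 and C5, joined by a double bond.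

What sits at the reacting atoms? N6 bears a silicon atom, and that silicon carries three methyl groups. N7 and N1 bear no substituent. C8 bears one hydrogen and a cyclopropyl ring, attached through one of that ring's three carbons. The cyclopropyl ring is drawn intact on both sides of the arrow. C5 is a methylene end with two hydrogens.

Which end of the chain meets which end of the alkene? N6, the silylated nitrogen, meets C8, the carbon with the cyclopropyl ring. N1, the bare end of the chain, meets C5, the methylene end.

What is new in the product `C[Si](C)(C)[N:6]1[N:7]=[N:1][CH2:5][C@H:8]1C1CC1`? A five-membered ring of three nitrogens and two carbons is new, and the formal charges of the azide are gone. N6 is now a ring nitrogen bearing the trimethylsilyl group. C8 is a stereocentre, drawn with one configuration, bearing its hydrogen and the cyclopropyl ring. C5 is a ring methylene.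

Counted from the separated molecules; in this class two molecules meet at the saddle point; all at B3LYP-D3(BJ)/def2-SVP, geometries and harmonic frequencies too, as ideal gases at 298.15 K and 1 atm each.

From electronic to Gibbs free energy a barrier adds three changes: zero-point energy, thermal enthalpy, and entropy times minus the temperature.

In electronic energy 15.6 kcal/mol, in free energy 30.1 kcal/mol: this reaction's correction comes to +14.5 kcal/mol.

The entropy term alone comes to +14.0 kcal/mol: at the saddle point two molecules move as one unit, and free motion has turned into vibration.

470 reactions counted for the class: a median correction of +13.9 kcal/mol, four in five between +12.9 kcal/mol and +15.1 kcal/mol; here it lies inside that range.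

A margin of 1.2 kcal/mol around the electronic barrier plus 13.9 kcal/mol took in at least four in five of these reactions: keep it for a further reaction.

Here: 15.6 kcal/mol plus 13.9 kcal/mol makes 29.5 kcal/mol, against 30.1 kcal/mol computed: 0.6 kcal/mol apart, inside the margin.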